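In `C[CH:9]=[N+:2]=[N-:4]` the carbon C9 carries a methyl group and one hydrogen, and it is joined to the central nitrogen N2, which is joined in turn to the terminal nitrogen N4. N2 bears a formal positive charge and N4 a formal negative one. In `C/[N:6]=[CH:7]/CCC#N` the nitrogen N6 carries a methyl group. C7, at the other end of the double bond, carries one hydrogen and a chain of two methylene units that ends in the cyano group.

The step as drawn is `C[CH:9]=[N+:2]=[N-:4].C/[N:6]=[CH:7]/CCC#N>>C[C@@H:9]1[N:2]=[N:4][N:6](C)[C@@H:7]1CCC#N`. As drawn, from left to right, this step is a 1,3-dipolar cycloaddition of a diazo compound to an imine. The new bond C9-C7 joins the two carbons, and the new bond N4-N6 joins the terminal nitrogen to the imine nitrogen. C9-N2 drops to a single bond, and C7-N6 drops to a single bond. The product holds a ring of five atoms: C9, N2, N4, N6 and C7.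

How high is the saddle point on the way to this ring? What follows is electronic energy at ωB97M-V/def2-TZVP on geometries from B3LYP-D3(BJ)/def2-SVP in the gas phase wherever nothing else is named, with each barrier counted from the separated molecules. For this step the calculation gives a barrier in electronic energy above the separated molecules at ωB97M-V/def2-TZVP//B3LYP-D3(BJ)/def2-SVP in the gas phase that comes to 17.4 kcal/mol.

From where else can the same saddle point be counted? The two partners form a complex, and that minimum at the reactant end of the path is a second zero. This count gives a barrier in electronic energy above the complex of the two partners at ωB97M-V/def2-TZVP//B3LYP-D3(BJ)/def2-SVP in the gas phase that comes to 20.6 kcal/mol.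

How far apart do the two zeros lie with the method that made the geometries? Counted from the complex of the two partners the barrier in electronic energy at B3LYP-D3(BJ)/def2-SVP in the gas phase is 4.2 kcal/mol higher than counted from the separated molecules. Keep basis-set superposition in mind: with a double-zeta basis, partners that sit close use each other's basis functions, so the complex and the saddle point both come out a few kcal/mol too low relative to the separated molecules.

What becomes of the barrier when the structures stay fixed and the method for the energy changes? Keeping the structures of the saddle point and of the minima on both sides as B3LYP-D3(BJ)/def2-SVP gave them, the barrier in electronic energy above the separated molecules in the gas phase is 14.8 kcal/mol at B3LYP-D3(BJ)/def2-SVP, 16.8 kcal/mol at M06-2X/6-311+G(d,p), 15.2 kcal/mol at PBE0-D3(BJ)/def2-TZVP, 19.0 kcal/mol at ωB97X-D/def2-TZVP and 17.4 kcal/mol at ωB97M-V/def2-TZVP.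

Each method can also be held against the one that made the geometries. Set against B3LYP-D3(BJ)/def2-SVP, M06-2X/6-311+G(d,p)//B3LYP-D3(BJ)/def2-SVP raises the barrier, counted from the separated molecules, by 2.0 kcal/mol, both in electronic energy in the gas phase. A second comparison takes another functional: set against B3LYP-D3(BJ)/def2-SVP, PBE0-D3(BJ)/def2-TZVP//B3LYP-D3(BJ)/def2-SVP moves the barrier, counted from the separated molecules, by 0.4 kcal/mol, which counts as about the same, both in electronic energy in the gas phase. A third takes one more: set against B3LYP-D3(BJ)/def2-SVP, ωB97X-D/def2-TZVP//B3LYP-D3(BJ)/def2-SVP raises the barrier, counted from the separated molecules, by 4.2 kcal/mol, both in electronic energy in the gas phase.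

Where does the step lead? The step has a reaction energy in electronic energy between the minima at the two ends of the path at B3LYP-D3(BJ)/def2-SVP in the gas phase that comes to -20.5 kcal/mol. It also has a reaction energy in electronic energy between the minima at the two ends of the path at ωB97M-V/def2-TZVP//B3LYP-D3(BJ)/def2-SVP in the gas phase that comes to -25.0 kcal/mol.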